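Which bonds have to be made and broken in `C=C/[CH:8]=[C:5](c1ccc(O)cc1)\[CH:7]=[CH:6]/[CH3:9]>>C=C[CH2:8]/[C:5](c1ccc(O)cc1)=[CH:7]\[CH:6]=[CH2:9]`? As drawn, from left to right, this step is a [1,5]-sigmatropic hydrogen shift. H9-C8 has to be made and H9-C9 has to be broken. The reactant is an open chain of seven carbon atoms with three conjugated carbon-carbon double bonds. C9 is the methyl carbon at one end of the chain: it carries three hydrogens, H9 among them, and its one carbon neighbour is C6. C6 and C7 each carry one hydrogen and are joined by a double bond. C7 is bonded to C5, and C5 carries a hydroxyphenyl group in place of a hydrogen, attached through the ring carbon opposite the hydroxyl group. C5 is joined by a double bond to C8, and C8 carries one hydrogen and an unlabelled vinyl group, which ends the chain. None of the atoms of the six-membered ring or of the vinyl group bears a label. C9 and C8 thus stand at the two ends of a stretch of five labelled carbons, in the sequence C9, C6, C7, C5, C8, and H9 goes from one end of that stretch to the other. Four bonds of the stretch change in the same step: C9-C6 rises to a double bond, C7-C5 rises to a double bond, C6-C7 drops to a single bond, and C5-C8 drops to a single bond. New in the product are a methylene carbon at C8, which now bears the former H9 beside the vinyl group, and a terminal methylene at C9. The geometries come from B3LYP-D3(BJ)/def2-SVP; the barriers, electronic energies in the gas phase, count from the reactant at its lowest located minimum. -0.3 kcal/mol: by so much this step's barrier moves from M06-2X/def2-TZVP, 40.4 kcal/mol, to ωB97M-V/def2-TZVP, 40.1 kcal/mol. That move has a median of +0.2 kcal/mol in its class (502 steps computed alike) and runs from -0.4 kcal/mol to +1.0 kcal/mol in eight of ten: this step lies inside that span. Between M06-2X/def2-TZVP and ωB97M-V/def2-TZVP the class's median move is small, +0.2 kcal/mol: on a next step of this class computed alike it is the allowance that counts: 0.8 kcal/mol around the barrier at M06-2X/def2-TZVP with the median added, as in eight of ten or more of these steps. On this step itself 40.4 kcal/mol with the median added gives 40.6 kcal/mol, 0.5 kcal/mol from the 40.1 kcal/mol at ωB97M-V/def2-TZVP: within that allowance.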